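As drawn in `CC(=O)O/[C:3]([CH:8]=[CH2:6])=[CH:7]/[CH:9]=[C:2]=O>>CC(=O)O[C:3]1=[CH:8][CH2:6][C:2](=O)[CH:9]=[CH:7]1`, C2 is a ketene carbon that carries its oxygen and is bonded to C9, C6 is a terminal methylene on C8, and an acetoxy group sits on C3, the carbon that links the vinyl arm to the ketene arm. The new bond is C2-C6, which closes the ring. C3-C8 rises to a double bond, and C9-C7 rises to a double bond. C2-C9 drops to a single bond, C7-C3 drops to a single bond, and C8-C6 drops to a single bond. The product is a six-membered ring that carries a ketone and the ester group.

As drawn, from left to right, this step is a six-electron ring closure of a dienylketene to a cyclohexa-2,4-dienone.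

The forecaster reasoned that the ketene carbon would be strongly electrophilic and linear, so that bonding to it would need little distortion. It reasoned that the acetoxy group would act as a pi donor and help C6 attack the ketene carbon, though it was probably mistaken about that help, since a pi donor on C3 feeds C7 rather than C6. The forecaster expected only rotation about single bonds to be needed to reach the closing geometry, with a conformational cost folded into the barrier. For the overall energy change, the forecaster argued that a strong carbon-carbon bond would form at the expense of a high-energy ketene pi bond. It expected the conjugated dienone to keep any loss of conjugation minor, and it concluded that the step would release a great deal of energy.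

One saddle point can be quoted as several different numbers, all of them correct. Unless something else is named, an energy here is an electronic energy at ωB97M-V/def2-TZVP on geometries from B3LYP-D3(BJ)/def2-SVP in the gas phase, and a barrier is counted from the reactant at its lowest located minimum. On that footing the calculation arrives at a barrier of 14.7 kcal/mol in electronic energy above the reactant at its lowest located minimum at ωB97M-V/def2-TZVP//B3LYP-D3(BJ)/def2-SVP in the gas phase. On the height of this climb, the blind forecast of 14.0 kcal/mol for the barrier in electronic energy above the reactant at its lowest located minimum at ωB97M-V/def2-TZVP//B3LYP-D3(BJ)/def2-SVP in the gas phase lies 0.7 kcal/mol under the calculated value and counts as a hit.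

The same structures can be carried over to other levels of theory. Keeping the structures of the saddle point and of the minima on both sides as B3LYP-D3(BJ)/def2-SVP gave them, the barrier in electronic energy above the reactant at its lowest located minimum in the gas phase is 12.2 kcal/mol at B3LYP-D3(BJ)/def2-SVP, 14.9 kcal/mol at M06-2X/6-311+G(d,p), 15.5 kcal/mol at M06-2X/def2-TZVP and 14.7 kcal/mol at ωB97M-V/def2-TZVP. Stated as a shift, in electronic energy in the gas phase, the change from B3LYP-D3(BJ)/def2-SVP to M06-2X/6-311+G(d,p)//B3LYP-D3(BJ)/def2-SVP raises the barrier, counted from the reactant at its lowest located minimum, by 2.7 kcal/mol. In the same terms, in electronic energy in the gas phase, the change from B3LYP-D3(BJ)/def2-SVP to M06-2X/def2-TZVP//B3LYP-D3(BJ)/def2-SVP raises the barrier, counted from the reactant at its lowest located minimum, by 3.3 kcal/mol.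

What remains is where the step leads. The path ends with a -29.0 kcal/mol reaction energy in electronic energy between the minima at the two ends of the path at ωB97M-V/def2-TZVP//B3LYP-D3(BJ)/def2-SVP in the gas phase. The same two minima also carry a -30.0 kcal/mol reaction energy in electronic energy between the minima at the two ends of the path at B3LYP-D3(BJ)/def2-SVP in the gas phase. A third figure for the ring closure is a -26.3 kcal/mol reaction energy in electronic energy between the separate, relaxed molecules of the two sides at ωB97M-V/def2-TZVP//B3LYP-D3(BJ)/def2-SVP in the gas phase. The blind forecast of -30.0 kcal/mol for the reaction energy in electronic energy between the separate, relaxed molecules of the two sides at ωB97M-V/def2-TZVP//B3LYP-D3(BJ)/def2-SVP in the gas phase lies 3.7 kcal/mol under the calculated value.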